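What can anyone claim before a calculation, and on what evidence? The forecaster could see the structures, the bonds that change, the level and the medium; it could see no energy, no distance and no bond order from the calculation.

The step as drawn is `N#C[C:4]1=[C:8](c2ccccc2Cl)[C@H:3]2O[C@@H:5]1[CH:9]=[CH:1]2>>N#C[C:4]#[C:8]c1ccccc1Cl.o1[cH:3][cH:1][cH:9][cH:5]1`. As drawn, from left to right, this step is a retro-Diels-Alder loss of an alkyne from a 7-oxanorbornadiene to a furan.

What do the drawings settle? In `N#C[C:4]1=[C:8](c2ccccc2Cl)[C@@H:3]2[CH:1]=[CH:9][C@H:5]1O2` the oxygen bridges C3 and C5, and C1 and C9 form the double bond that links those two bridgeheads. C4 bears the cyano group and is bonded to C5. C8 bears the ortho-chlorophenyl group and is bonded to C3. Two bonds break, C3-C8 and C5-C4, and C4-C8 ends as the triple bond of `N#CC#Cc1ccccc1Cl`, while the oxygen and the other four carbons leave as `c1ccoc1`. The drawings stop there: they give neither the stretch of those bonds nor the height of the climb.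

The forecaster reasoned that the two cleavages would be unequal. It argued that the cyano group on C4 should stabilise negative character developing on that carbon. The ring oxygen next to C5 should likewise stabilise positive character there. The forecaster judged the ortho-chlorophenyl group on C8 to be a weaker acceptor. C5-C4 should therefore loosen sooner than C3-C8, and it should be the longer of the two at the transition state. The forecaster pictured a late transition state with both bonds well stretched. The forecaster reasoned that the new furan ring and the conjugated alkyne should ease the climb, and that the barrier should lie below that of an unsubstituted case.

Each of those claims can be tested, one at a time, and the distances come first. What happens to the bond on the aryl side? The path opens with a C3-C8 distance of 1.57 Å at the reactant end of the path, and the optimised transition state has a C3-C8 distance of 2.14 Å at the transition state. The forecast of 2.10 Å for C3-C8 was 0.04 Å too short, which counts as a hit.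

And the bond on the side of the cyano group? It opens with a C5-C4 distance of 1.56 Å at the reactant end of the path, and the transition state has a C5-C4 distance of 2.12 Å at the transition state. For this bond, the forecast of 2.25 Å for C5-C4 was 0.13 Å too long, which counts as a hit. Set next to each other, C3-C8 at the transition state, 2.14 Å, and C5-C4, 2.12 Å, are about the same.

What does all this stretching cost? Barriers are counted from the minimum at the reactant end of the path; unless something else is named they are given in electronic energy, in the gas phase, at ωB97M-V/def2-TZVP//B3LYP-D3(BJ)/def2-SVP. How far apart do the two ends of the path lie? The calculation arrives at a reaction energy of 12.6 kcal/mol in electronic energy between the minima at the two ends of the path at ωB97M-V/def2-TZVP//B3LYP-D3(BJ)/def2-SVP in the gas phase. And the top of the climb? Here the computed value is a barrier in electronic energy above the minimum at the reactant end of the path at ωB97M-V/def2-TZVP//B3LYP-D3(BJ)/def2-SVP in the gas phase that comes to 39.0 kcal/mol. The blind forecast of 30.0 kcal/mol for the barrier in electronic energy above the minimum at the reactant end of the path at ωB97M-V/def2-TZVP//B3LYP-D3(BJ)/def2-SVP in the gas phase was 9.0 kcal/mol too low.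

One question remains: how much bonding is left at the top? Charges are IAO charges and bond orders are Wiberg bond orders in the IAO basis, at B3LYP-D3(BJ)/def2-SVP. The two breaking bonds show a C3-C8 bond order of 0.39 at the transition state and a C5-C4 bond order of 0.39. At the transition state, C3-C8 and C5-C4 are about equally far along, and along the path C3-C8 and C5-C4 change together. The path runs in one stage.

What has become of the neighbouring bonds by then? The structure holds a C4-C8 bond order of 2.17 at the transition state and a C1-C9 bond order of 1.56. The ring carries a C3-C1 bond order of 1.29 and a C9-C5 bond order of 1.28.

How far have the two breaking bonds come? On average the two breaking bonds stand at 59% of their change in bond order. The blind forecast that the transition state would be late does not hold: the saddle point is central.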